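Student: How high is the barrier when `CC#[N+][O-]` adds to `C/C=C\Cl`, and how far does the number depend on the level that is named with it?

Tutor: Let us begin with the drawn structures. In `C[C:6]#[N+:5][O-:2]` the carbon C6 carries a methyl group and is triply bonded to N5, which bears the formal positive charge. The oxygen O2 on N5 bears the negative one. In `C/[CH:4]=[CH:9]\Cl` the carbon C4 carries a methyl group and C9 carries the chlorine, and the two are joined by a double bond. The product `C[C:6]1=[N:5][O:2][C@H:9](Cl)[C@@H:4]1C` has both ends of the one molecule tied to both ends of the other. C6-C4 forms and O2-C9 forms. C6-N5 drops to a double bond, and C4-C9 drops to a single bond. The chlorine ends up on the carbon next to the ring oxygen, and the two methyl groups end up on neighbouring ring carbons. At the saddle point the reacting atoms form a ring of five atoms: O2, N5, C6, C4 and C9.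

Now to the energy, and a convention comes with it: barriers are counted from the separated molecules; unless something else is named they are given in electronic energy, in the gas phase, at B3LYP-D3(BJ)/def2-SVP. The saddle point and the minima on both sides were optimised at that level, and every other level is a single point on those structures. What does the climb cost at the geometry's own level, and what at each of the others? In the calculation, with the saddle point and the minima on both sides kept as optimised at B3LYP-D3(BJ)/def2-SVP, the barrier in electronic energy above the separated molecules in the gas phase comes to 12.8 kcal/mol at B3LYP-D3(BJ)/def2-SVP, 19.4 kcal/mol at B3LYP/def2-SVP, 11.3 kcal/mol at B3LYP-D3(BJ)/6-31G(d), 17.2 kcal/mol at ωB97M-V/def2-TZVP and 16.8 kcal/mol at ωB97X-D/def2-SVP.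

Next, the other side of the step. How much energy is set free once the ring has closed? The geometry's own level gives a reaction energy in electronic energy between the separate, relaxed molecules of the two sides at B3LYP-D3(BJ)/def2-SVP in the gas phase that comes to -43.6 kcal/mol. Leaving out the dispersion term gives a reaction energy in electronic energy between the separate, relaxed molecules of the two sides at B3LYP/def2-SVP//B3LYP-D3(BJ)/def2-SVP in the gas phase that comes to -37.1 kcal/mol. With the other basis set the result is a reaction energy in electronic energy between the separate, relaxed molecules of the two sides at B3LYP-D3(BJ)/6-31G(d)//B3LYP-D3(BJ)/def2-SVP in the gas phase that comes to -47.7 kcal/mol. Then come a reaction energy in electronic energy between the separate, relaxed molecules of the two sides at ωB97M-V/def2-TZVP//B3LYP-D3(BJ)/def2-SVP in the gas phase that comes to -50.2 kcal/mol and a reaction energy in electronic energy between the separate, relaxed molecules of the two sides at ωB97X-D/def2-SVP//B3LYP-D3(BJ)/def2-SVP in the gas phase that comes to -49.1 kcal/mol.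

Last, the barriers once again, each set against the geometry's own level and in the same order. For the dispersion term, at B3LYP-D3(BJ)/def2-SVP, in electronic energy, the D3(BJ) dispersion term lowers the barrier, counted from the separated molecules, by 6.7 kcal/mol. For the basis set, going from B3LYP-D3(BJ)/def2-SVP to B3LYP-D3(BJ)/6-31G(d)//B3LYP-D3(BJ)/def2-SVP, in electronic energy in the gas phase, lowers the barrier, counted from the separated molecules, by 1.4 kcal/mol. Going from B3LYP-D3(BJ)/def2-SVP to ωB97M-V/def2-TZVP//B3LYP-D3(BJ)/def2-SVP, in electronic energy in the gas phase, raises the barrier, counted from the separated molecules, by 4.4 kcal/mol. Going from B3LYP-D3(BJ)/def2-SVP to ωB97X-D/def2-SVP//B3LYP-D3(BJ)/def2-SVP, in electronic energy in the gas phase, raises the barrier, counted from the separated molecules, by 4.0 kcal/mol.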